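`C/[N+:2]([O-:8])=[CH:4]/c1cccc(C#N)c1.FC(F)C[C:3]#[CH:6]`

Question: how high is the barrier of this ring closure when the group on C4 is changed, and which other computed quantity changes from member to member along with it?

The position that varies is the group on C4, and the groups tried there are 3-cyanophenyl, 4-chlorophenyl, 4-fluorophenyl and 2-fluorophenyl. The partner is the same throughout: `[CH:6]#[C:3]CC(F)F`, with its triple bond between C3 and C6. For the 3-cyanophenyl member the step is drawn as `C/[N+:2]([O-:8])=[CH:4]/c1cccc(C#N)c1.FC(F)C[C:3]#[CH:6]>>C[N:2]1[O:8][C:3](CC(F)F)=[CH:6][C@@H:4]1c1cccc(C#N)c1`. In every member C4-C6 forms and O8-C3 forms, two new bonds that close a ring through N2, O8, C3, C6 and C4. C4-N2 drops to a single bond and C3-C6 to a double bond in the same step. At the transition state the reacting atoms form a ring of five atoms.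

What differs sits on the aryl ring bonded to C4, the carbon that takes up the new bond to C6. By ring size and by the atoms that take up bonds, all four members form one group. By the place of the group on the aryl ring they fall into three. The 4-chlorophenyl and 4-fluorophenyl members carry a halogen on the ring carbon opposite the one bonded to C4. The 3-cyanophenyl member carries its cyano group on the ring carbon next but one to that carbon, and the 2-fluorophenyl member carries fluorine on the ring carbon directly beside it.

How high is the climb to the transition state in each member? Here the level is ωB97M-V/def2-TZVP//B3LYP-D3(BJ)/def2-SVP in the gas phase, energies are told in electronic energy and a barrier is measured from the separated molecules, save where something else is named. In rising order of the barrier in electronic energy above the separated molecules at ωB97M-V/def2-TZVP//B3LYP-D3(BJ)/def2-SVP in the gas phase: the 3-cyanophenyl member, 12.7 kcal/mol, and the 2-fluorophenyl member, 12.9 kcal/mol, and the 4-chlorophenyl member, 13.3 kcal/mol, and the 4-fluorophenyl member, 13.4 kcal/mol, about the same. The computed spread comes to a range of 0.7 kcal/mol between the lowest and the highest value of the barrier in electronic energy above the separated molecules at ωB97M-V/def2-TZVP//B3LYP-D3(BJ)/def2-SVP in the gas phase in the series. Beside it stands a range of 0.9 kcal/mol between the lowest and the highest value of the barrier in electronic energy above the separated molecules at B3LYP-D3(BJ)/def2-SVP in the gas phase in the series.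

Now the reaction energy, member by member. With the cyano group in place, the calculation finds a reaction energy of -48.8 kcal/mol in electronic energy between the separate, relaxed molecules of the two sides at ωB97M-V/def2-TZVP//B3LYP-D3(BJ)/def2-SVP in the gas phase for the 3-cyanophenyl member. With chlorine on the aryl ring, the ring closure shows a reaction energy of -48.7 kcal/mol in electronic energy between the separate, relaxed molecules of the two sides at ωB97M-V/def2-TZVP//B3LYP-D3(BJ)/def2-SVP in the gas phase for the 4-chlorophenyl member. Fluorine opposite the carbon bonded to C4 goes with a reaction energy of -48.6 kcal/mol in electronic energy between the separate, relaxed molecules of the two sides at ωB97M-V/def2-TZVP//B3LYP-D3(BJ)/def2-SVP in the gas phase for the 4-fluorophenyl member. Fluorine directly beside that carbon goes with a reaction energy of -49.7 kcal/mol in electronic energy between the separate, relaxed molecules of the two sides at ωB97M-V/def2-TZVP//B3LYP-D3(BJ)/def2-SVP in the gas phase for the 2-fluorophenyl member.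

Next comes the transition state itself. By bond order is meant the Wiberg bond order in the IAO basis, by charge the IAO charge, at B3LYP-D3(BJ)/def2-SVP. How far have the two new bonds come there? The transition state is early in all four members. Take C4-C6. C4-C6 has covered 37% of the way to its product bond order at the transition state of the 3-cyanophenyl member, and C4-C6 has covered 36% of the way to its product bond order at the transition state of the 4-chlorophenyl member. Likewise, C4-C6 has covered 36% of the way to its product bond order at the transition state of the 4-fluorophenyl member, and C4-C6 has covered 36% of the way to its product bond order at the transition state of the 2-fluorophenyl member. The other new bond is O8-C3. O8-C3 has covered 29% of the way to its product bond order at the transition state of the 3-cyanophenyl member, and O8-C3 has covered 29% of the way to its product bond order at the transition state of the 4-chlorophenyl member. Likewise, O8-C3 has covered 29% of the way to its product bond order at the transition state of the 4-fluorophenyl member, and O8-C3 has covered 30% of the way to its product bond order at the transition state of the 2-fluorophenyl member.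

And the distances between the atoms that are bonding? The optimised structures have lengths of 2.14 Å for C4-C6 and 2.13 Å for O8-C3 at the transition state of the 3-cyanophenyl member and lengths of 2.15 Å for C4-C6 and 2.12 Å for O8-C3 at the transition state of the 4-chlorophenyl member. Next to them stand lengths of 2.15 Å for C4-C6 and 2.12 Å for O8-C3 at the transition state of the 4-fluorophenyl member and lengths of 2.14 Å for C4-C6 and 2.12 Å for O8-C3 at the transition state of the 2-fluorophenyl member.

Then the charge on C3, the atom bonded to O8 in the product. The calculation places a charge of 0.03 e on C3 at the transition state of the 3-cyanophenyl member and a charge of 0.02 e on C3 at the transition state of the 4-chlorophenyl member. It also places a charge of 0.02 e on C3 at the transition state of the 4-fluorophenyl member and a charge of 0.03 e on C3 at the transition state of the 2-fluorophenyl member.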